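`O=[S:8]1(=O)[CH2:6][CH:4]=[CH:9][CH:10]=[C:1](c2cccc(Cl)c2)[CH2:5]1`

Two methylene groups, C5 and C6, flank the sulfur S8, each with two hydrogens, and S8 also carries two doubly bonded oxygens. The carbon neighbour of C5 is C1, which bears a chlorophenyl group with its chlorine meta to the ring carbon attached to C1. The carbon neighbour of C6 is C4, which bears one hydrogen.

The reaction as drawn is `O=[S:8]1(=O)[CH2:6][CH:4]=[CH:9][CH:10]=[C:1](c2cccc(Cl)c2)[CH2:5]1>>O=[S:8]=O.Clc1cccc([C:1](/[CH:10]=[CH:9]\[CH:4]=[CH2:6])=[CH2:5])c1`.

As drawn, from left to right, this step is a cheletropic loss of sulfur dioxide from a 2,7-dihydrothiepine 1,1-dioxide to a hexa-1,3,5-triene whose middle double bond is cis along the chain.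

What is the molecule on the left? The reactant `O=[S:8]1(=O)[CH2:6][CH:4]=[CH:9][CH:10]=[C:1](c2cccc(Cl)c2)[CH2:5]1` is a single seven-membered ring of six carbons and one sulfur. Its atoms, in order, are S8, C6, C4, C9, C10, C1 and C5, and C5 closes the ring onto S8. C9 and C10 each bear one hydrogen.

What stands on the right? There are two separate molecules: sulfur dioxide `O=[S:8]=O`, which holds S8 and its two oxygens, and the open-chain triene `[CH2:6]=[CH:4]/[CH:9]=[CH:10]\[C:1](=[CH2:5])c1cccc(Cl)c1`. In the triene, C5 and C6 are the two methylene ends of the chain, and the chlorophenyl group stands on C1, next to C5.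

Which bonds are gone? C5-S8 breaks and C6-S8 breaks, and S8 leaves the carbon skeleton with both oxygens.

Which bonds are new? No pair of atoms that starts apart ends up bonded. Within the chain, C6-C4 rises to a double bond, C9-C10 rises to a double bond and C1-C5 rises to a double bond. C4-C9 drops to a single bond, and C10-C1 drops to a single bond.

The energies are electronic, in the gas phase; the geometries come from B3LYP-D3(BJ)/def2-SVP and stay the same at both levels; by reaction energy is meant the difference between the separate, relaxed molecules of the two sides.

For this step the calculation gives a reaction energy of 17.1 kcal/mol at B3LYP-D3(BJ)/def2-SVP and of 19.2 kcal/mol at B3LYP-D3(BJ)/def2-TZVP: a shift of +2.1 kcal/mol.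

Over 137 counted steps of this class, the median shift is +3.2 kcal/mol, with eight of ten between +1.7 kcal/mol and +3.9 kcal/mol; among those counted, this step lies inside that span.

Given a further step of the class, the reaction energy at B3LYP-D3(BJ)/def2-TZVP is estimated as the one at B3LYP-D3(BJ)/def2-SVP plus 3.2 kcal/mol, allowing 1.5 kcal/mol, that span's farthest reach from its median; what the margin covers is the shift's spread among the counted steps, not the error of either level.

On this step: 17.1 kcal/mol plus 3.2 kcal/mol gives 20.3 kcal/mol; the calculation at B3LYP-D3(BJ)/def2-TZVP has 19.2 kcal/mol, a gap of 1.1 kcal/mol, inside the margin.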